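Looking at `C[CH:8]([C:1]#N)[CH:7](N)[CH:4]=O` on the board, the forecaster thought of a cyano group that would walk from C8 over to C4. We can read the bookkeeping straight off the drawing. C8 carries a methyl group and the cyano carbon C1. C7 carries the amino group and the formyl carbon C4. On the product side we have `C/[CH:8]=[CH:7]\N` and `N#[C:1][CH:4]=O`. C4-C1 forms, C7-C4 breaks, C8-C1 breaks, and the reacting atoms C8, C1, C4 and C7 make up a ring of four atoms at the transition state.

The forecaster reasoned that such a four-membered cycle would be thermally expensive. It reasoned that the nitrile would want to stay linear while its carbon bridges two others. The amino lone pair was expected to steady positive character on C7 as C4 leaves, and the forecaster thought that the carbonyl would make C4 a reasonable place for the incoming carbon to land. The forecaster concluded that this polar help should bring the cost below that of a purely nonpolar shift. On geometry, the forecaster pictured the migrating carbon roughly symmetrically between its two partners, so C4-C1 should still be well stretched. The forecaster assumed that C7-C4 would have to be largely gone for the new double bond to develop, and it guessed the same distance there. The forecaster inferred a central transition state, since both coordinates should be about midway.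

Now we turn to the optimised saddle point and take the new bond. The structure has C4-C1 at 1.73 Å at the transition state, against C4-C1 at 1.47 Å at the product end of the path. The blind forecast of 2.05 Å for C4-C1 at the transition state came out 0.32 Å too long. The next bond on our list is the one between the amino-bearing carbon and the formyl carbon, where we find C7-C4 at 1.68 Å, starting from C7-C4 at 1.52 Å at the reactant end of the path. On that distance, the blind forecast of 2.05 Å for C7-C4 at the transition state came out 0.37 Å too long. For the old cyano attachment the saddle point shows C8-C1 at 2.06 Å.

Lengths are one ruler, and we want a second; a word on definitions: bond orders are Wiberg bond orders in the IAO basis and charges are IAO charges, at B3LYP-D3(BJ)/def2-SVP. On that ruler, C4-C1 stands at 62% of its change in bond order at the transition state, and C7-C4 stands at 27% of its change in bond order. For the third bond, C8-C1 stands at 70% of its change in bond order. As for the sequence, along the path C7-C4 lags behind C8-C1, and along the path C4-C1 changes before C7-C4. We also note that the path runs in one stage. Across the set, on average the three forming and breaking bonds stand at 53% of their change in bond order at the transition state. Where does that place the saddle point along the path? The blind forecast that the transition state would be central holds: the transition state is central.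

That leaves the height of the climb, and we fix our convention: barriers are counted from the minimum at the reactant end of the path; unless something else is named they are given in electronic energy, in the gas phase, at ωB97M-V/def2-TZVP//B3LYP-D3(BJ)/def2-SVP. The energy between the two ends is a reaction energy in electronic energy between the minima at the two ends of the path at ωB97M-V/def2-TZVP//B3LYP-D3(BJ)/def2-SVP in the gas phase that comes to 26.7 kcal/mol. For the climb itself, with the saddle point and the minima on both sides kept as optimised at B3LYP-D3(BJ)/def2-SVP, the barrier in electronic energy above the minimum at the reactant end of the path in the gas phase comes to 75.7 kcal/mol at B3LYP-D3(BJ)/def2-SVP, 79.4 kcal/mol at M06-2X/def2-TZVP and 79.3 kcal/mol at ωB97M-V/def2-TZVP. The blind forecast of 48.0 kcal/mol for the barrier in electronic energy above the minimum at the reactant end of the path at ωB97M-V/def2-TZVP//B3LYP-D3(BJ)/def2-SVP in the gas phase came out 31.3 kcal/mol too low.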